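Question: which way round does `C=C(C#N)C#N` add to `CC1=CC=CC1`, and how high is the barrier of each orientation?

Start with what the drawings tell. The diene `C[C:2]1=[CH:6][CH:3]=[CH:4]C1` is a ring of five carbon atoms whose conjugated chain runs from C2 through C6 and C3 to C4. C2 bears a methyl group, and C4 bears a hydrogen atom. The remaining ring member is a methylene group that joins C2 and C4. The alkene `N#C[C:8](C#N)=[CH2:5]` is unsymmetrical as well. C8 carries both cyano groups, and C5 is a plain methylene end. Two unlike ends on each partner give two ways of joining them.

On the meta path, `C[C:2]1=[CH:6][CH:3]=[CH:4]C1.N#C[C:8](C#N)=[CH2:5]>>C[C@:2]12C[C@H:4]([CH:3]=[CH:6]1)[C:8](C#N)(C#N)[CH2:5]2`, the new bonds are C2-C5 and C4-C8, and the product is `C[C@@]12C=C[C@@H](C1)C(C#N)(C#N)C2`. On the ortho path, `C[C:2]1=[CH:6][CH:3]=[CH:4]C1.N#C[C:8](C#N)=[CH2:5]>>C[C@:2]12C[C@H:4]([CH:3]=[CH:6]1)[CH2:5][C:8]2(C#N)C#N`, the new bonds are C2-C8 and C4-C5, and the product is `C[C@:2]12[CH:6]=[CH:3][C@H:4]([CH2:5][C:8]1(C#N)C#N)C2`, in which the methyl-bearing carbon stands next to the dicyano carbon. On either path C2-C6 and C3-C4 drop to single bonds, C6-C3 rises to a double bond, and the alkene's own double bond drops to a single bond. The reacting atoms form a ring of six atoms at either transition state.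

From the structures alone, the forecaster reasoned that the methyl group on C2 acts as a donor and pushes the largest frontier coefficient of the diene onto C4. It reasoned that the two cyano groups pull the largest empty coefficient of the alkene onto C5. The best overlap should then pair C4 with C5, and the meta pairing should be a mismatch that costs energy. The forecaster expected that the ortho path would have the lower barrier, and it thought that the closeness of the methyl group to the dicyano carbon would trim the advantage.

Now follow each path to its saddle point, beginning with geometry. The meta structure shows lengths of 2.01 Å for C2-C5 and 2.57 Å for C4-C8 at the meta transition state. The ortho structure shows lengths of 2.82 Å for C2-C8 and 2.01 Å for C4-C5 at the ortho transition state. For what comes next, the bond orders are of Wiberg's kind, in the IAO basis and the charges are IAO charges, at B3LYP-D3(BJ)/def2-SVP. By these measures at the meta transition state, C2-C5 is further along than C4-C8, and at the ortho transition state, C4-C5 is further along than C2-C8. As to the place along the path, the transition state is early in both paths.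

Then the energies, for which what follows is electronic energy at ωB97M-V/def2-TZVP on geometries from B3LYP-D3(BJ)/def2-SVP in the gas phase wherever nothing else is named, with each barrier counted from the separated molecules. On the ranking of the two barriers, the blind forecast that the ortho path would have the lower barrier holds: the barrier in electronic energy above the separated molecules at ωB97M-V/def2-TZVP//B3LYP-D3(BJ)/def2-SVP in the gas phase on the ortho path, 3.7 kcal/mol, is lower than that on the meta path, 6.8 kcal/mol. In the calculation the barrier in electronic energy above the separated molecules at ωB97M-V/def2-TZVP//B3LYP-D3(BJ)/def2-SVP in the gas phase of the meta path lies 3.1 kcal/mol above that of the ortho path. The blind forecast of 2.0 kcal/mol for the gap by which the ortho path would lie below the other, both barriers taken in electronic energy above the separated molecules at ωB97M-V/def2-TZVP//B3LYP-D3(BJ)/def2-SVP in the gas phase, came out 1.1 kcal/mol too small, which counts as a hit. The answer to the question is that the ortho path is favoured over the meta path, of the paths computed. For the two products, the reaction energy in electronic energy between the separate, relaxed molecules of the two sides at ωB97M-V/def2-TZVP//B3LYP-D3(BJ)/def2-SVP in the gas phase on the ortho path, -33.1 kcal/mol, and that on the meta path, -32.2 kcal/mol, are about the same. At the level of the geometries themselves, the barrier in electronic energy above the separated molecules at B3LYP-D3(BJ)/def2-SVP in the gas phase on the ortho path, -2.9 kcal/mol, is lower than that on the meta path, 1.7 kcal/mol.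

What sets the two transition states apart in their charges? At the methyl-bearing terminus, the charge on C2 at the ortho transition state, 0.09 e, is more positive than that at the meta transition state, 0.05 e. At the other terminus of the diene, the charge on C4 at the meta transition state, -0.08 e, is more positive than that at the ortho transition state, -0.12 e. Which charge on C2 goes with which barrier?

In this pair the lower barrier in electronic energy above the separated molecules at ωB97M-V/def2-TZVP//B3LYP-D3(BJ)/def2-SVP in the gas phase goes with the more positive charge on C2 at the transition state.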